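As drawn, the diene `Br/[CH:4]=[CH:6]/[CH:9]=[CH2:3]` carries a bromine on C4, one terminus of its four-carbon chain, while the other terminus, C3, is an unsubstituted methylene end. Its partner `O=C[C:5](Br)=[CH2:8]` bears both a bromine and an aldehyde group on C5; the neighbouring C8 is again a plain methylene end. The product `O=C[C@:5]1(Br)[CH2:3][CH:9]=[CH:6][C@H:4](Br)[CH2:8]1` is a six-membered carbocycle in which C5 has become a quaternary stereocentre and C4 a second stereocentre that keeps its bromine.

The bookkeeping can be read from the two sides of the equation. C3-C5 forms and C4-C8 forms, so the substituted carbon of one partner is joined to the unsubstituted end of the other in each case. C3-C9, C6-C4 and C5-C8 each drop to a single bond, and C9-C6 rises to a double bond. At the saddle point the reacting atoms form a ring of six atoms; the located structure is the endo one, with the diene s-cis. Only this arrangement was examined, and nothing is said of any alternative approach.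

Two questions remain open once the connectivity is settled. How high is the barrier at the level of the geometry? And what do other levels return for the same stationary points? By way of convention, energies are given in electronic energy at B3LYP-D3(BJ)/def2-SVP in the gas phase, unless something else is named, and a barrier is counted from the separated molecules. For the addition, the optimised structures yield a 9.6 kcal/mol barrier in electronic energy above the separated molecules at B3LYP-D3(BJ)/def2-SVP in the gas phase, accompanied by a -50.0 kcal/mol reaction energy in electronic energy between the separate, relaxed molecules of the two sides at B3LYP-D3(BJ)/def2-SVP in the gas phase.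

The remaining levels enter as single points. The first of them returns a 16.2 kcal/mol barrier in electronic energy above the separated molecules at M06-2X/def2-TZVP//B3LYP-D3(BJ)/def2-SVP in the gas phase. Set against the starting value, in electronic energy in the gas phase, the change from B3LYP-D3(BJ)/def2-SVP to M06-2X/def2-TZVP//B3LYP-D3(BJ)/def2-SVP raises the barrier, counted from the separated molecules, by 6.7 kcal/mol. For the ring closure as a whole this level has a -47.6 kcal/mol reaction energy in electronic energy between the separate, relaxed molecules of the two sides at M06-2X/def2-TZVP//B3LYP-D3(BJ)/def2-SVP in the gas phase.

The third level assigns to the same step an 11.0 kcal/mol barrier in electronic energy above the separated molecules at PBE0-D3(BJ)/def2-TZVP//B3LYP-D3(BJ)/def2-SVP in the gas phase, together with a -52.1 kcal/mol reaction energy in electronic energy between the separate, relaxed molecules of the two sides at PBE0-D3(BJ)/def2-TZVP//B3LYP-D3(BJ)/def2-SVP in the gas phase. As for the displacement from the geometry's own level, in electronic energy in the gas phase, the change from B3LYP-D3(BJ)/def2-SVP to PBE0-D3(BJ)/def2-TZVP//B3LYP-D3(BJ)/def2-SVP raises the barrier, counted from the separated molecules, by 1.4 kcal/mol.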